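`C=C[C:2](N)=[O:6].C[CH2:7][CH2:3][NH2:8]`

C7-C2, H8-O6, C3-C7 and N8-H8: which of these bonds have to be made, and which have to be broken? You can read it off the reaction as drawn: `C=C[C:2](N)=[O:6].C[CH2:7][CH2:3][NH2:8]>>[NH:8]=[CH2:3].C=C[C:2](N)([OH:6])[CH2:7]C`. What changes in this step is this: a carbon-carbon bond forms, a hydrogen-oxygen bond forms, a carbon-carbon bond breaks, a hydrogen-nitrogen bond breaks, a carbon-nitrogen single bond becomes a double bond and a carbon-oxygen double bond becomes a single bond; the class of this step holds steps that start from two molecules, taken from a public data set and computed anew, that share one pattern of such changes with it. Of a structure only the changing bonds, and which of them have an atom in common, decide on membership; 10 non-hydrogen atoms is the largest member's size.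

Take the two molecules. One is acrylamide, where C2 is the carbonyl carbon, double-bonded to O6 and bearing an amino group and a vinyl group. The other is propylamine, a chain of three carbons: a methyl group sits on C7, C7 is joined to C3, and C3 is joined to N8, which carries H8 and one further hydrogen. Which bonds are lost? C3-C7 breaks, cutting the chain between its two methylene carbons, and N8-H8 breaks as well. What do you gain? C7-C2 forms, and H8-O6 forms. C3-N8 rises to a double bond, and C2-O6 drops to a single bond. What do you have in the end? One product is methanimine, built from C3 and N8. In the other, C2 bears a hydroxyl group and an ethyl group, whose methylene carbon is C7. At the saddle point, C2, O6, H8, N8, C3 and C7 form a ring of six atoms.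

Gas phase, electronic energies, barriers from the separated molecules; the geometries come from B3LYP-D3(BJ)/def2-SVP. At B3LYP-D3(BJ)/def2-SVP this step's barrier is 76.8 kcal/mol, at ωB97M-V/def2-TZVP 89.6 kcal/mol: a move by +12.8 kcal/mol. Eight of ten of the 98 steps of its class computed alike show a move between +8.2 kcal/mol and +12.1 kcal/mol, with a median of +10.1 kcal/mol: this step lies over the upper end of that span. With the median of the class added, the barrier at B3LYP-D3(BJ)/def2-SVP met the one at ωB97M-V/def2-TZVP within 2.0 kcal/mol in eight of ten or more of the counted steps; the same sum and allowance serve for a next step computed alike. This step's own barriers, 76.8 kcal/mol at B3LYP-D3(BJ)/def2-SVP and 89.6 kcal/mol at ωB97M-V/def2-TZVP, differ by 12.8 kcal/mol; adding the median gives 86.9 kcal/mol and leaves 2.7 kcal/mol: outside the allowance. This step belongs to the 98 steps counted.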